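`C[C:6](C)=[S+:7][O-:9].N#C[C:8]#[C:5]C#N`

Two methyl groups sit on C6, and C6 holds a double bond to S7. S7 in turn carries O9. As drawn, S7 has a formal plus charge and O9 a formal minus charge, so the charges sit on neighbouring atoms of a three-atom chain with C6 at one end and O9 at the other. C6 has no hydrogen, and O9 has S7 as its only neighbour. The partner is a short molecule: C8 and C5 are joined by a triple bond, and each of them carries one cyano group and nothing else.

The reaction as drawn is `C[C:6](C)=[S+:7][O-:9].N#C[C:8]#[C:5]C#N>>C[C:6]1(C)[S:7][O:9][C:5](C#N)=[C:8]1C#N`.

Reading across the arrow, the two ends of the chain add to the two ends of the triple bond: C6 bonds to C8, and O9 bonds to C5. Two bonds form, C6-C8 and O9-C5. C6-S7 drops to a single bond, and C8-C5 drops to a double bond. The product is a ring of five atoms, running C6, S7, O9, C5, C8 and back to C6, with sulfur and oxygen joined to each other inside it. It carries no formal charges. C6 now has four single bonds, to its two methyl groups, to S7 and to C8. The methyl and cyano groups come through unchanged as drawn. The partner reads alike from either end, so it makes no difference which of its carbons meets C6: the same product results. At the saddle point the reacting atoms form a ring of five atoms.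

How high is the pass to this ring?

No structure was relaxed in a solvent: each number there rests on single points at the gas-phase geometries and is set against the gas phase; energies are electronic, at B3LYP-D3(BJ)/def2-SVP, the barrier counted from the complex of the two partners; 0.5 kcal/mol or less counts as about the same. For this step the calculation finds a barrier of 16.4 kcal/mol in the gas phase. With the conductor-like model, acetonitrile lowers the barrier by 1.6 kcal/mol; toluene lowers it by 0.9 kcal/mol. With SMD, acetonitrile lowers the barrier by 1.9 kcal/mol; toluene lowers it by 0.9 kcal/mol. Which of the two continuum models is used, the conductor-like one or SMD, moves the barrier by no more than 0.5 kcal/mol for either solvent. By charge is meant the IAO charge. The labelled atoms are the methyl-bearing carbon C6, the sulfur S7, the oxygen O9 and the two triple-bond carbons C8 and C5; at them C6-C8 and O9-C5 form, C6-S7 drops to a single bond and C8-C5 drops to a double bond. At the transition state the labelled atoms bear 0.34 e less charge, signs aside, than at the reactant end of the path. Take 100 steps computed alike whose labelled atoms bear over 0.10 e less charge, signs aside, at the transition state: acetonitrile in the conductor-like model lowers the barrier in 31 of them, leaves it about the same in 38 and raises it in 31; this step is among the 31 with the lower barrier; in SMD acetonitrile lowers this step's barrier.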